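Which of the new bonds in this step leads at the saddle point?

The reaction as drawn is `Fc1ccc([C:9]#[N+:1][CH2-:2])cc1.C[C:5](C(F)F)=[O:7]>>C[C@:5]1(C(F)F)[C:9](c2ccc(F)cc2)=[N:1][CH2:2][O:7]1`. As drawn, from left to right, this step is a 1,3-dipolar cycloaddition of a nitrile ylide to a carbonyl group. Partner A is `[CH2-:2][N+:1]#[C:9]c1ccc(F)cc1`, which bears N1, C2 and C9, and partner B is `C[C:5](=[O:7])C(F)F`, which bears C5 and O7.

Partner A brings two carbon ends, C9 and C2, with N1 between them. Partner B brings the carbonyl group. Two bonds form, C9-C5 and C2-O7. C5-O7 drops to a single bond, and N1-C9 drops from a triple to a double bond. The product holds a five-membered ring. C9 carries the fluorophenyl ring, C5 carries a methyl group and a difluoromethyl group, and C2 is a methylene end. Do the two carbon ends of partner A reach C5 and O7 at one pace, and what does the meeting cost?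

How long are the forming bonds at the saddle point? The optimised structure has 2.17 Å for C9-C5 and 2.39 Å for C2-O7 at the transition state. In the product the same bonds stand as C9-C5 at 1.55 Å at the product end of the path and C2-O7 at 1.43 Å.

The next measure is bond order, and here charges are IAO charges and bond orders are Wiberg bond orders in the IAO basis, at B3LYP-D3(BJ)/def2-SVP. Which new bond has covered the greater distance? At the transition state, C9-C5 is further along than C2-O7, because the bond order of C9-C5 at the transition state, 0.34, is larger than that of C2-O7, 0.16. C9-C5 has covered 30% of the way to its product bond order at the transition state, and C2-O7 has covered 14% of the way to its product bond order. On average the two forming bonds stand at 22% of their change in bond order, and the saddle point is early. At the same point the calculation has a bond order of 1.58 for C5-O7 at the transition state and a bond order of 1.61 for C2-N1.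

What motion carries the system over the saddle point? The calculation finds a single imaginary frequency of 213i cm-1. Of the stretching of the two forming bonds in the imaginary mode, C9-C5 makes up 34%, and of the stretching of the two forming bonds in the imaginary mode, C2-O7 makes up 66%.

How high is the climb to this point? Energies are given in electronic energy at ωB97M-V/def2-TZVP//B3LYP-D3(BJ)/def2-SVP in the gas phase, unless something else is named, and a barrier is counted from the separated molecules. The calculation places a barrier in electronic energy above the separated molecules at ωB97M-V/def2-TZVP//B3LYP-D3(BJ)/def2-SVP in the gas phase that comes to -2.9 kcal/mol on this step. Beside it stands a barrier in electronic energy above the complex of the two partners at ωB97M-V/def2-TZVP//B3LYP-D3(BJ)/def2-SVP in the gas phase that comes to 2.1 kcal/mol. The separated molecules first bind to a complex that lies 5.0 kcal/mol below them; the saddle point lies above that complex and below the separated molecules: hence the minus sign.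

Which way do electrons move between partner A and partner B? The gap from the HOMO of partner B to the LUMO of partner A at B3LYP-D3(BJ)/def2-SVP, 5.9 eV, is larger than the gap from the HOMO of partner A to the LUMO of partner B at B3LYP-D3(BJ)/def2-SVP, 4.1 eV. The methylene end shows a charge of -0.23 e on C2 at the reactant end of the path and a charge of -0.12 e on C2 at the transition state. The carbonyl oxygen shows a charge of -0.41 e on O7 at the reactant end of the path and a charge of -0.50 e on O7 at the transition state.

What does it cost to bend each partner into shape? The electronic distortion energy of partner B at B3LYP-D3(BJ)/def2-SVP in the gas phase, 11.4 kcal/mol, is larger than that of partner A, 9.1 kcal/mol. Set against this is an electronic interaction energy of -26.8 kcal/mol between the two distorted partners at the transition state at B3LYP-D3(BJ)/def2-SVP in the gas phase.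

Where does the step end? It ends with a reaction energy of -62.4 kcal/mol in electronic energy between the separate, relaxed molecules of the two sides at ωB97M-V/def2-TZVP//B3LYP-D3(BJ)/def2-SVP in the gas phase.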